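What did the forecaster have to go on? The drawn structures, the list of bonds that change, and the method that the calculation would use. No energy, no length and no bond order was on view.

The structures themselves say a good deal. The reactant `C[C:3](=[CH2:5])[NH:1]/[C:7](C)=[N:6]\[H]` carries H6 on the imine nitrogen N6, and the methylene carbon C5 stands at the other end of a chain that runs through C3, N1 and C7. With H6 counted in, the reacting atoms make a ring of six. C5-H6 forms, N6-H6 breaks and N1-C7 breaks. What remains is `CC#N` and `CC(C)=N`.

The forecaster pictured one cyclic motion in which the hydrogen crosses while the skeleton parts. It reasoned that breaking a full single bond and moving a hydrogen across the ring in one stroke should cost a good deal of energy. It thought the lone pair on N1 and the weaker bond from nitrogen to hydrogen would ease this somewhat. The forecaster expected its barrier to lie a little under that of an all-carbon case. The hydrogen was expected to be somewhat past the midpoint of its crossing, and the heavy-atom cleavage was expected to run roughly in pace with it. The forecaster concluded that such balanced bond making and breaking would put the transition state in the middle of the path.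

Where is the hydrogen at the saddle point? On the side of the carbon that receives it, the calculation gives C5-H6 measuring 1.47 Å at the transition state, against C5-H6 measuring 1.10 Å at the product end of the path. On that length: the blind forecast of 1.45 Å for C5-H6 at the transition state is 0.02 Å shorter than the calculated value and counts as a hit.

How far has the hydrogen left its nitrogen? The calculation gives N6-H6 measuring 1.02 Å at the reactant end of the path and N6-H6 measuring 1.27 Å at the transition state. On that length: the forecast of 1.25 Å for N6-H6 is 0.02 Å shorter than the calculated value and counts as a hit.

And the bond that holds the two fragments to each other? The calculation gives N1-C7 measuring 1.40 Å at the reactant end of the path and N1-C7 measuring 2.03 Å at the transition state.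

Lengths alone do not tell how far each bond has changed, and a second gauge is needed. Its definition has to be known before it is used: the bond orders are of Wiberg's kind, in the IAO basis and the charges are IAO charges, at B3LYP-D3(BJ)/def2-SVP. By this gauge, C5-H6 has made 38% of its change in bond order at the transition state, and N6-H6 has made 45% of its change in bond order. For the heavy-atom bond, N1-C7 has made 65% of its change in bond order. By this gauge the hydrogen is short of the midpoint, not past it as forecast, and the cleavage runs ahead of the hydrogen rather than in pace with it. Over all of them, the three forming and breaking bonds have made 49% of their change in bond order on average, and the calculation gives a synchronicity of 0.84 at the transition state. On the place of the saddle point: the blind forecast that the transition state would be central holds: the saddle point is central.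

How high is the climb? A convention has to be fixed before any energy means something: the level is ωB97M-V/def2-TZVP//B3LYP-D3(BJ)/def2-SVP in the gas phase and the energies are given in electronic energy, unless something else is named; a barrier is counted from the minimum at the reactant end of the path. The two ends of the path are linked by a -0.8 kcal/mol reaction energy in electronic energy between the minima at the two ends of the path at ωB97M-V/def2-TZVP//B3LYP-D3(BJ)/def2-SVP in the gas phase. For the climb itself the calculation gives a 46.5 kcal/mol barrier in electronic energy above the minimum at the reactant end of the path at ωB97M-V/def2-TZVP//B3LYP-D3(BJ)/def2-SVP in the gas phase. On the barrier: the blind forecast of 37.0 kcal/mol for the barrier in electronic energy above the minimum at the reactant end of the path at ωB97M-V/def2-TZVP//B3LYP-D3(BJ)/def2-SVP in the gas phase lies 9.5 kcal/mol under the calculated value.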